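`CC(=O)[N-:1][N+:6](C)=[CH2:8].C[C:3](C=O)=[CH2:7]`

Two bonds have to be made, C8-C7 and N1-C3, and the step drawn as `CC(=O)[N-:1][N+:6](C)=[CH2:8].C[C:3](C=O)=[CH2:7]>>CC(=O)[N:1]1[N:6](C)[CH2:8][CH2:7][C@:3]1(C)C=O` shows where they come from. The step drawn here, read from left to right, is a 1,3-dipolar cycloaddition of an azomethine imine to an alkene. In the left partner N1 carries the acetyl group and the negative charge, N6 carries a methyl group and the positive charge, and C8 is the methylene end double-bonded to N6. In the right partner C3 carries a methyl group and a formyl group and is double-bonded to the methylene end C7. The double bonds C8-N6 and C7-C3 each drop to a single bond. In the product C3 bears N1, C7, the methyl group and the formyl group, and C8 is bonded to N6 and C7. Both formal charges are gone there. The drawn product holds a five-membered ring. The transition state followed here is endo, with formyl as the reference group, and s-cis.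

Take nothing on trust from the drawing: it names the atoms and leaves every distance and energy to the calculation. Here the level is B3LYP-D3(BJ)/def2-SVP in the gas phase, energies are told in electronic energy and a barrier is measured from the complex of the two partners, save where something else is named. The bond orders are of Wiberg's kind, in the IAO basis and the charges are IAO charges.

What do C8-C7 and N1-C3 measure where the stretch of bond change opens? 3% of the way along the stretch of the path in which the bonds change, the electronic energy at B3LYP-D3(BJ)/def2-SVP in the gas phase lies 2.0 kcal/mol above the complex of the two partners; C8-C7 measures 2.64 Å (bond order 0.10), N1-C3 measures 2.70 Å (0.04).

Where, then, does the transition state lie? The transition state is reached at 28% of the stretch of the path in which the bonds change. How high is it? The calculation gives a 5.1 kcal/mol barrier at B3LYP-D3(BJ)/def2-SVP in the gas phase, in electronic energy, above the complex of the two partners, and beside it stands a 9.9 kcal/mol barrier at ωB97M-V/def2-TZVP//B3LYP-D3(BJ)/def2-SVP in the gas phase, in electronic energy, above the complex of the two partners.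

Which of the two new bonds has come further at that point? At the transition state, C8-C7 is further along than N1-C3. Early or late, and by what measure? Early or late is judged here by the bond orders: on average the two forming bonds have come 27% of their way at the transition state (early under 40%, late over 60%), which makes it early; the place on the way, in per cent of the stretch, is a second measure.

And over the whole path, do C8-C7 and N1-C3 change together or one after the other? Along the path N1-C3 lags behind C8-C7. At what place on the stretch has each bond reached the middle of its change? C8-C7 has made half of its change by 32% of the stretch of the path in which the bonds change, and N1-C3 has made half of its change by 71% of that stretch. The path runs in two stages through a single transition state, with no minimum between them.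

And at the far end of the stretch, what do C8-C7 and N1-C3 measure? 99% of the way along the stretch of the path in which the bonds change, the electronic energy at B3LYP-D3(BJ)/def2-SVP in the gas phase lies 21.4 kcal/mol below the complex of the two partners; C8-C7 measures 1.54 Å (bond order 0.98), N1-C3 measures 1.60 Å (0.85). The path goes on beyond the point at 99% of that stretch: the energy there is still 9.5 kcal/mol above the minimum at the product end of the path. The calculation puts the whole step at a reaction energy of -30.9 kcal/mol at B3LYP-D3(BJ)/def2-SVP in the gas phase, in electronic energy, between the minima at the two ends of the path.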